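`C[c:5]1[n:9][n:2][cH:11][n:8][n:10]1.CCS[CH:4]=[CH2:1]>>CCS[C@H:4]1[C@:5]2(C)[N:9]=[N:2][C@@H:11]([N:8]=[N:10]2)[CH2:1]1`

`C[c:5]1[n:9][n:2][cH:11][n:8][n:10]1.C1CC1[CH:4]=[CH2:1]>>C[C@@:5]12[N:9]=[N:2][C@@H:11]([N:8]=[N:10]1)[CH2:1][C@H:4]2C1CC1`

Read from left to right, both reactions drawn here are of one class: each is a Diels-Alder reaction of an azine with an alkene or allene.

Common to the ethylthio member and the cyclopropyl member is the azine, a methyl-substituted tetrazine: a six-membered ring of four nitrogens and two carbons. The methyl group stands on C5 and a hydrogen on C11; N9 and N2 link these two carbons along one edge of the ring, N10 and N8 along the other. Also common is the alkene's double bond, C4-C1, with C1 a terminal methylene and C4 carrying one hydrogen and one further group. In both members, two bonds form: C5-C4 and C11-C1. No pair of bonded atoms is parted as drawn. C4-C1 drops to a single bond, N9-N2 and N10-N8 rise to double bonds, and C5-N9, C5-N10, N2-C11 and N8-C11 drop to single bonds. The one group that differs stands on C4: an ethylthio group, bound through sulfur, in the ethylthio member, and a cyclopropyl group, bound through a ring carbon, in the cyclopropyl member. It therefore sits directly on an atom of the new bond C5-C4 and next to C1. Each product is bicyclic, with C5 and C11 as bridgeheads joined by three two-atom bridges: N9-N2, N10-N8 and C4-C1.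

Both kinds of energy are computed on one set of geometries, optimised at B3LYP-D3(BJ)/def2-SVP, with the harmonic frequencies from there; the barriers are given at B3LYP-D3(BJ)/def2-SVP, in the gas phase, all of them; the zero of both barriers is the separated molecules; no lower barrier is named where the two lie within 1.0 kcal/mol; the free energies are for 298.15 K, each molecule taken as an ideal gas at 1 atm; two freely moving molecules have become one body at the saddle point, which trades translation and rotation for vibration, and the free energy counts this trade where the electronic energy does not. In electronic energy one finds a barrier of 8.6 kcal/mol for the ethylthio member and of 10.0 kcal/mol for the cyclopropyl member; between the two lies a gap of 1.4 kcal/mol, the ethylthio member being the lower. In free energy, the ethylthio member has a barrier of 25.9 kcal/mol and the cyclopropyl member one of 26.5 kcal/mol; at 0.6 kcal/mol apart the two are too close to call. The change from electronic energy to free energy moves the ethylthio member's barrier by +17.3 kcal/mol and the cyclopropyl member's by +16.5 kcal/mol; the gap between the two, counted as the cyclopropyl member's barrier less the ethylthio member's, changes from +1.4 kcal/mol to +0.6 kcal/mol, by 0.8 kcal/mol. Across 319 counted pairs of 277 reactions in this class, the same change of the kind of energy moves a barrier by 15.9 kcal/mol in the median and a pair's gap by 0.6 kcal/mol, sizes without sign; eight of ten gaps move by 1.1 kcal/mol or less; taken over the 193 pairs whose gap is called in electronic energy: the same order in free energy in 157, the other order in none, too close to call in 36; the class's count takes in this pair too. As for a further pair of this class, the gap in electronic energy stands for the gap in free energy, give or take 1.1 kcal/mol in eight cases of ten; against a gap's 0.6 kcal/mol, a barrier's own median move is 15.9 kcal/mol: twice as much or more; none of these numbers says how accurate the harmonic treatment is. This pair's own move of the gap, 0.8 kcal/mol, lies within the 1.1 kcal/mol that covers eight cases of ten; the order of the two is called in electronic energy and too close to call in free energy.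

How often such an estimate holds was counted on some computed cases of the class; for further cases it may hold less often.

On the same geometries the more reliable ωB97M-V/def2-TZVP gives electronic barriers of 15.2 kcal/mol for the ethylthio member and 14.2 kcal/mol for the cyclopropyl member. By those values the two barriers are too close to rank. In free energy, by the same corrections as above, they become 32.5 kcal/mol for the ethylthio member and 30.7 kcal/mol for the cyclopropyl member, so there the cyclopropyl member has the lower barrier.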